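`CC[n:5]1[n:1][c:8](-c2cccc(C(F)(F)F)c2)[o:3][c:6]1=O`

The bonds to name are C8-O3 and N5-C6, in the reaction as drawn: `CC[n:5]1[n:1][c:8](-c2cccc(C(F)(F)F)c2)[o:3][c:6]1=O>>CC[N-:5][N+:1]#[C:8]c1cccc(C(F)(F)F)c1.O=[C:6]=[O:3]`.

The step drawn here, read from left to right, is a loss of carbon dioxide from a 1,3,4-oxadiazol-2(3H)-one to a nitrile imine.

Which of these bonds are made, and which broken? Both break, and the drawing shows no new bond between atoms that stand apart in the reactant.

How are the atoms joined in the reactant? N5, N1, C8, O3 and C6 make up a ring of five atoms, in that order, and C6 is bonded back to N5. C6 also carries a doubly bonded oxygen outside the ring. The reactant has no formal charges.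

What sits at the reacting atoms? N5 bears an ethyl group. C8 bears a phenyl ring with a trifluoromethyl group at its meta position. N1 and O3 have no substituent.

What comes away from the ring? C6 leaves with O3 and its outer oxygen as `O=[C:6]=[O:3]`, and C6-O3 rises to a double bond.

What remains? The open chain `CC[N-:5][N+:1]#[C:8]c1cccc(C(F)(F)F)c1` remains, the nitrile imine of the drawing. Its ethyl group stands on N5, which has a formal negative charge. N1 has a formal positive charge, and C8-N1 is drawn as a triple bond. C8 keeps its phenyl ring as the end of the chain.

The geometries are those optimised in the gas phase, and a solvent model enters by single-point energies on them; as its zero a barrier has the reactant at its lowest located minimum; all barriers rest on electronic energies from B3LYP-D3(BJ)/def2-SVP.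

This step's barrier stands at 55.4 kcal/mol in the gas phase and at 51.8 kcal/mol in a conductor-like polarizable continuum model of acetonitrile; that makes a shift of -3.6 kcal/mol.

In the class as counted, 111 steps, the median shift of the barrier is -4.0 kcal/mol; eight of ten lie between -5.4 kcal/mol and -2.7 kcal/mol; this step belongs to those counted and lies within that span.

Where a further step of this class comes in, the barrier in the gas phase less 4.0 kcal/mol serves as the estimate of the one in the conductor-like model of acetonitrile; the margin on that is 1.4 kcal/mol (so far does the span reach from its median); the margin is on the shift alone, not on how true the continuum model is.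

With this step's own numbers the rule reads 55.4 kcal/mol less 4.0 kcal/mol, or 51.4 kcal/mol; in the conductor-like model of acetonitrile the calculation finds 51.8 kcal/mol, a distance of 0.4 kcal/mol, inside the margin; the barrier in the gas phase, left as it is, lies 3.6 kcal/mol from the value computed in the conductor-like model of acetonitrile.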